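In `C[C:4]#[N+:5][CH2-:9]` the carbon C4 carries a methyl group and is triply bonded to the positively charged N5, and N5 is bonded in turn to the formally anionic methylene carbon C9. In `C[C:1]([N+](=O)[O-])=[CH2:3]` the carbon C1 bears both a methyl group and a nitro group, while C3 is an unsubstituted methylene end. The product `C[C:4]1=[N:5][CH2:9][C@@:1](C)([N+](=O)[O-])[CH2:3]1` is a five-membered ring. C4-C3 forms and C9-C1 forms, C3-C1 drops to a single bond, and C4-N5 drops to a double bond. C1 ends up bonded to four non-hydrogen atoms.

The forecaster reasoned that the ylide's highest filled orbital lies very high and that the nitro group leaves the alkene short of electrons, so that the barrier should be low. It reasoned further that joining C9 to the substituted C1 is the electronically less natural pairing (probably a mistake, since such an ylide is usually most nucleophilic at the nitrile carbon C4, which here meets the electrophilic C3), and that the packed surroundings of C1 should push the barrier up again. For the reaction energy, the forecaster argued that trading a pi bond and a weak ylide arrangement for two sigma bonds and an imine should release much energy, and that the packing around the new quaternary carbon should take some of it back.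

A convention for the energies comes next: what follows is electronic energy at ωB97M-V/def2-TZVP on geometries from B3LYP-D3(BJ)/def2-SVP in the gas phase wherever nothing else is named, with each barrier counted from the separated molecules. At the saddle point the calculation gives a barrier in electronic energy above the separated molecules at ωB97M-V/def2-TZVP//B3LYP-D3(BJ)/def2-SVP in the gas phase that comes to -1.3 kcal/mol. Concerning this height, the blind forecast of 9.0 kcal/mol for the barrier in electronic energy above the separated molecules at ωB97M-V/def2-TZVP//B3LYP-D3(BJ)/def2-SVP in the gas phase lies 10.3 kcal/mol over the calculated value. The ring closure itself comes with a reaction energy of -79.9 kcal/mol in electronic energy between the separate, relaxed molecules of the two sides at ωB97M-V/def2-TZVP//B3LYP-D3(BJ)/def2-SVP in the gas phase. The blind forecast of -50.0 kcal/mol for the reaction energy in electronic energy between the separate, relaxed molecules of the two sides at ωB97M-V/def2-TZVP//B3LYP-D3(BJ)/def2-SVP in the gas phase lies 29.9 kcal/mol over the calculated value.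

The same saddle point can be quoted in other kinds of energy. With vibrational corrections taken in turn, going from electronic energy to electronic energy with zero-point energy at B3LYP-D3(BJ)/def2-SVP in the gas phase raises the barrier, counted from the separated molecules, by 1.2 kcal/mol. One step on, going from electronic energy to enthalpy at B3LYP-D3(BJ)/def2-SVP in the gas phase moves the barrier, counted from the separated molecules, by 0.8 kcal/mol, which counts as about the same. The optimised structures then yield a barrier in free energy (harmonic, 1 atm) above the separated molecules at ωB97M-V/def2-TZVP//B3LYP-D3(BJ)/def2-SVP in the gas phase that comes to 11.8 kcal/mol. In the treatment of low modes after Grimme, the entropy of each vibration lies between that of a harmonic oscillator and that of a free rotor, closer to the rotor the softer the vibration, while zero-point energy and enthalpy stay harmonic. This treatment leads to a barrier in free energy (low modes after Grimme, 1 atm) above the separated molecules at ωB97M-V/def2-TZVP//B3LYP-D3(BJ)/def2-SVP in the gas phase that comes to 12.3 kcal/mol. Changing the standard state as well leaves a barrier in free energy (low modes after Grimme, 1 M) above the separated molecules at ωB97M-V/def2-TZVP//B3LYP-D3(BJ)/def2-SVP in the gas phase that comes to 10.5 kcal/mol.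

The level of theory is the remaining variable: on the geometries optimised at B3LYP-D3(BJ)/def2-SVP, the saddle point's and those of the minima on both sides, the barrier in electronic energy above the separated molecules in the gas phase comes to -5.3 kcal/mol at B3LYP-D3(BJ)/def2-SVP, -6.5 kcal/mol at B3LYP-D3(BJ)/6-31G(d), -3.4 kcal/mol at B3LYP-D3(BJ)/def2-TZVP and -1.3 kcal/mol at ωB97M-V/def2-TZVP. Among the basis sets, set against B3LYP-D3(BJ)/def2-SVP, B3LYP-D3(BJ)/6-31G(d)//B3LYP-D3(BJ)/def2-SVP lowers the barrier, counted from the separated molecules, by 1.2 kcal/mol, both in electronic energy in the gas phase. In the other direction, set against B3LYP-D3(BJ)/def2-SVP, B3LYP-D3(BJ)/def2-TZVP//B3LYP-D3(BJ)/def2-SVP raises the barrier, counted from the separated molecules, by 1.9 kcal/mol, both in electronic energy in the gas phase.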